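In `C[S:8](C)=O.CC(C)[C:2](=[O:9])[O:6][OH:4]>>C[S:8](C)(=O)=[O:4].CC(C)[C:2]([OH:9])=[O:6]`, the left side shows S8 carrying two methyl groups and one oxygen, and C2 carrying an isopropyl group, a double bond to O9 and a single bond to O6.

The step drawn here, read from left to right, is an oxidation of a sulfoxide to a sulfone by a peracid. The barrier is computed for the neutral sulfoxide and the neutral peracid in the gas phase, so it gives no rate, and this step alone does not show how a sulfoxide compares with its sulfide.

The sulfoxide here is dimethyl sulfoxide, and the peracid is the peroxy form of isobutyric acid. Its peroxy chain runs from C2 through O6 to O4, and O4, the end oxygen, bears H4. That end oxygen O4 is the atom handed from the peracid to the sulfoxide, and S8 is the atom that receives it. Two bonds break, O4-O6 and O4-H4, and two bonds form, S8-O4 and H4-O9. H4 ends up on O9, the oxygen drawn as the carbonyl oxygen of the peracid, and not on O6. C2-O9 drops to a single bond, and O6-C2 rises to a double bond. New on the right are dimethyl sulfone, with two oxygens on S8 beside the two methyl groups, and isobutyric acid, with O6 as its carbonyl oxygen and O9 as its hydroxyl oxygen.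

The two barriers are taken from the separated molecules; one level serves throughout, B3LYP-D3(BJ)/def2-SVP, for geometries and harmonic frequencies too; free energies are for ideal gases at 1 atm each, 298.15 K; in this class two molecules meet at the saddle point. A Gibbs free energy of activation adds to the electronic barrier the changes in zero-point energy, thermal enthalpy and, times minus the temperature, entropy. +10.8 kcal/mol: that is the correction of this step, whose barrier is 5.9 kcal/mol in electronic energy and 16.7 kcal/mol in free energy. The entropy term alone comes to +10.8 kcal/mol: at the saddle point two molecules move as one unit, and free motion has turned into vibration. The class is counted over 53 steps: their median correction is +11.0 kcal/mol, and four in five of them fall between +10.4 kcal/mol and +11.7 kcal/mol; the step told here lies inside that range. For a further step of the class: its electronic barrier plus 11.0 kcal/mol, margin 0.7 kcal/mol: enough in at least four of five counted steps. Here: 5.9 kcal/mol plus 11.0 kcal/mol makes 16.9 kcal/mol, against 16.7 kcal/mol computed: 0.2 kcal/mol apart, inside the margin.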